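`[CH3:9][OH:7].CC(C)CC/[CH:3]=[N:1]/C`

Which bonds have to be made, and which broken, among H9, H7, C3, N1, C9 and O7 in `[CH3:9][OH:7].CC(C)CC/[CH:3]=[N:1]/C>>[CH2:9]=[O:7].CC(C)CC[CH2:3][NH:1]C`?

As drawn, from left to right, this step is an uncatalysed transfer of two hydrogens from an alcohol to an imine.

What are the two molecules? The alcohol is methanol, `[CH3:9][OH:7]`. Its carbon, C9, bears three hydrogens, H9 among them, and the oxygen O7, which bears H7. The imine is `C/[N:1]=[CH:3]/CCC(C)C`. Its double bond joins C3 to N1. C3 bears one hydrogen and a branched chain of five carbons: two methylene groups, then a carbon with two methyl groups. N1 bears a methyl group and no hydrogen. As drawn, the chain on C3 and the methyl group on N1 stand trans across that double bond.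

Which bonds form and which break? Two bonds form, H9-C3 and H7-N1. Two bonds break, H9-C9 and O7-H7.

Where does each hydrogen go? H9 passes from the carbon of the alcohol to the carbon of the imine. H7 passes from the oxygen of the alcohol to the nitrogen of the imine.

What happens between the heavy atoms? C9-O7 rises to a double bond, and C3-N1 drops to a single bond. The two molecules gain no bond between a heavy atom of one and a heavy atom of the other.

What stays untouched at the reacting atoms? The other two hydrogens on C9, the hydrogen and the chain on C3, and the methyl group on N1 keep their bonds.

What is new in the products? One product is formaldehyde, `[CH2:9]=[O:7]`, with its new double bond C9-O7. The other is the secondary amine `C[NH:1][CH2:3]CCC(C)C`, where C3 now bears two hydrogens and N1 bears one.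

In this class two molecules meet at the saddle point; level, geometries and harmonic frequencies: B3LYP-D3(BJ)/def2-SVP, gas phase; both barriers count from the separated molecules. The energy that vibrations keep at absolute zero, the zero-point energy, differs between starting point and saddle point: that difference is added. 19.0 kcal/mol in electronic energy, 17.8 kcal/mol with zero-point energy: a correction of -1.2 kcal/mol. In the 76 reactions counted for this class the median correction is -1.3 kcal/mol, four in five from -2.0 kcal/mol to -0.7 kcal/mol. For a further reaction of the class: its electronic barrier less 1.3 kcal/mol, margin 0.7 kcal/mol: enough in at least four of five counted reactions. 19.0 kcal/mol less 1.3 kcal/mol leaves 17.7 kcal/mol; computed: 17.8 kcal/mol; the gap, 0.1 kcal/mol, lies inside the margin. This step's electronic barrier is better taken from ωB97M-V/def2-TZVP, which on the same geometries gives 29.5 kcal/mol.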